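Take the drawing as it stands: `C[C:8](=[CH2:7])[CH:2](N)[NH:6]C>>C[C:8]1([NH:6]C)[CH2:7][CH:2]1N`. The forecaster thought straight away that N6 would walk from C2 onto C8 and that C7 would swing round to bond with C2.

Read the drawing plainly. C2 carries an amino group and a methylamino group, and it is joined to C8. C8 holds a methyl group and is double-bonded to the methylene carbon C7. In the product, C2, C7 and C8 make a three-membered ring, with the methylamino group now on C8 and the amino group still on C2. Two bonds form, C2-C7 and N6-C8, while C2-N6 breaks and C8-C7 drops to a single bond.

The forecaster pictured a bridged arrangement with N6 partly bonded to both C2 and C8. The forecaster argued that a neutral shift of this sort would be expensive. The forecaster reasoned that the migrating nitrogen would have no empty orbital to work with. The pi bond would also have to break to let C7 pivot toward C2. The closing cyclopropane should carry a cost of its own. The forecaster thought the amino group on C2 and the methyl group on C8 would each give some help. The forecaster judged that help to be modest.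

The forecaster reasoned that the bonds gained and lost would roughly balance. The transition state should therefore sit near the middle of the path. Both forming bonds were expected to stay well stretched at that point. The forecaster reasoned that carbon-carbon bonds would form over a longer reach, so C2-C7 should stay a touch more stretched than N6-C8.

Now for the calculation. On energies, barriers are counted from the minimum at the reactant end of the path; unless something else is named they are given in electronic energy, in the gas phase, at ωB97M-V/def2-TZVP//B3LYP-D3(BJ)/def2-SVP. How high is the climb? The calculation gives a 77.2 kcal/mol barrier in electronic energy above the minimum at the reactant end of the path at ωB97M-V/def2-TZVP//B3LYP-D3(BJ)/def2-SVP in the gas phase. The blind forecast of 58.0 kcal/mol for the barrier in electronic energy above the minimum at the reactant end of the path at ωB97M-V/def2-TZVP//B3LYP-D3(BJ)/def2-SVP in the gas phase lies 19.2 kcal/mol under the calculated value. Beside that climb stands a reaction energy in electronic energy between the minima at the two ends of the path at ωB97M-V/def2-TZVP//B3LYP-D3(BJ)/def2-SVP in the gas phase that comes to 14.7 kcal/mol.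

Next comes the geometry, starting with the ring closure. The optimised path sets a C2-C7 distance of 1.52 Å at the product end of the path beside a C2-C7 distance of 2.41 Å at the transition state. The forecast of 2.10 Å for C2-C7 is 0.31 Å shorter than the calculated value.

The new bond to nitrogen is the next one to look at. Here the computed structures put an N6-C8 distance of 1.44 Å at the product end of the path beside an N6-C8 distance of 1.64 Å at the transition state. The forecast of 2.05 Å for N6-C8 is 0.41 Å longer than the calculated value.

The bond being given up runs from a C2-N6 distance of 1.47 Å at the reactant end of the path to a C2-N6 distance of 2.20 Å at the transition state.

A chemist wants to know how much bonding those distances carry. For that, the charges are IAO charges and the bond orders are of Wiberg's kind, in the IAO basis, at B3LYP-D3(BJ)/def2-SVP. The saddle point has a C2-C7 bond order of 0.16 at the transition state and an N6-C8 bond order of 0.66. The old bond to nitrogen keeps a C2-N6 bond order of 0.26, and the former double bond keeps a C8-C7 bond order of 1.24.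

The charges on the two alkene carbons come next. The methylene carbon goes from -0.32 e on C7 at the reactant end of the path to -0.60 e on C7 at the transition state. Its neighbour goes from 0.02 e on C8 at the reactant end of the path to 0.13 e on C8 at the transition state.

How far has each bond travelled at the saddle point? C2-C7 stands at 17% of its change in bond order, while N6-C8 stands at 65% of its change in bond order and C2-N6 stands at 74% of its change in bond order. Along the path N6-C8 changes before C2-C7, and along the path C2-N6 changes before C2-C7. The path runs in one stage. On average the three forming and breaking bonds stand at 52% of their change in bond order at the transition state. The blind forecast that the transition state would be central holds: the saddle point is central.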